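The forecaster saw only the structures, the bonds that change, the level, the medium and the question asked; it saw no number of the calculation. The step as drawn is `C=[CH:4]C[CH:7]=[O:9].N[NH2:3]>>C=[CH:4]C[CH:7]([OH:9])[NH:3]N`. In the labels of this scheme, partner A is `N[NH2:3]`, which bears H3 and N3, and partner B is `C=[CH:4]C[CH:7]=[O:9]`, which bears C4, H4, C7 and O9. Three bonds form: C4-H3, C7-N3 and O9-H4. Two bonds break: N3-H3 and C4-H4. C7-O9 drops to a single bond. The reacting atoms N3, H3, C4, H4, O9 and C7 form a ring of six atoms at the transition state.

The forecaster reasoned that nothing in the connectivity would make this step easy. It thought that the addition of N3 to C7 alone would be cheap. It reasoned that coupling this addition to the two hydrogen migrations would force the whole system through a costly saddle. The forecaster argued that the hydrogen leaving C4 would be held by a strong bond to a vinylic carbon. It reasoned that this hydrogen would have to reach an oxygen of weak nucleophilicity. The forecaster pictured both hydrogens moving over long distances with poor orbital alignment. The forecaster concluded that the barrier would carry all of these costs. It expected the main cost to lie in breaking the vinylic carbon-hydrogen bond and forming the oxygen-hydrogen bond. The saddle should therefore come only when those two bonds stood far along, which would place it late on the coordinate. At such a late saddle the carbon-nitrogen bond should be close to its final length but still stretched. The oxygen-hydrogen bond should be on its way but above its equilibrium length.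

The calculation takes up these points in turn. As a convention for the energies, unless something else is named, an energy here is an electronic energy at ωB97M-V/def2-TZVP on geometries from B3LYP-D3(BJ)/def2-SVP in the gas phase, and a barrier is counted from the complex of the two partners. Split by partner, the computed saddle comes out this way: the 3.1 kcal/mol of electronic energy to distort partner A, the 98.5 kcal/mol of electronic energy to distort partner B and the electronic interaction energy of -56.5 kcal/mol between them add up to the barrier of 45.1 kcal/mol in electronic energy above the separated molecules at B3LYP-D3(BJ)/def2-SVP in the gas phase. The calculation gives a barrier of 56.2 kcal/mol in electronic energy above the complex of the two partners at ωB97M-V/def2-TZVP//B3LYP-D3(BJ)/def2-SVP in the gas phase. The blind forecast of 65.0 kcal/mol for the barrier in electronic energy above the complex of the two partners at ωB97M-V/def2-TZVP//B3LYP-D3(BJ)/def2-SVP in the gas phase was 8.8 kcal/mol too high. The path ends with a reaction energy in electronic energy between the minima at the two ends of the path at ωB97M-V/def2-TZVP//B3LYP-D3(BJ)/def2-SVP in the gas phase that comes to -10.7 kcal/mol.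

The saddle itself has a single imaginary frequency of 619i cm-1. Of the stretching of the several forming and breaking bonds in the imaginary mode, C4-H4 makes up 59%. The optimised structure places the new bond to nitrogen with C7-N3 at 1.58 Å at the transition state. The forecast of 1.58 Å for C7-N3 was exactly right, which counts as a hit. The bond to the oxygen appears with O9-H4 at 1.10 Å. The forecast of 1.28 Å for O9-H4 was 0.18 Å too long. For H4 the path starts with C4-H4 at 1.10 Å at the reactant end of the path, and the saddle has C4-H4 at 1.66 Å at the transition state. For H3 the saddle has N3-H3 at 1.08 Å and C4-H3 at 1.90 Å.

Next come the electrons and the progress of the bonds. Here, by bond order is meant the Wiberg bond order in the IAO basis, by charge the IAO charge, at B3LYP-D3(BJ)/def2-SVP. Between the partners, partner A has given up 0.47 e of charge at the transition state, and partner B has taken up 0.47 e of charge at the transition state. N3 carries -0.43 e on N3 at the reactant end of the path and -0.15 e on N3 at the transition state. C4 carries -0.11 e on C4 at the reactant end of the path and -0.38 e on C4 at the transition state. For the course of the bonds, the path runs in one stage. Along the path C7-N3 changes before O9-H4. Along the path C4-H4 and O9-H4 change together. C7-N3 has covered 77% of the way to its product bond order at the transition state, O9-H4 has covered 66% of the way to its product bond order and C4-H4 has covered 67% of the way to its product bond order. On the two bonds to H3, N3-H3 has covered 21% of the way to its product bond order, and C4-H3 has covered 14% of the way to its product bond order. On average the several forming and breaking bonds stand at 49% of their change in bond order. The blind forecast that the transition state would be late does not hold: the transition state is central.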